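Bonds to make and break come straight off the labels in `CC[N+:9](=[CH2:1])[O-:3].FC(F)(F)[N:5]=[CH2:7]>>CC[N:9]1[CH2:1][N:5](C(F)(F)F)[CH2:7][O:3]1`. The step drawn here, read from left to right, is a 1,3-dipolar cycloaddition of a nitrone to an imine. Two bonds form: C1-N5 and O3-C7. Nothing is drawn as breaking outright. C1-N9 drops to a single bond, and N5-C7 drops to a single bond. N9-O3 is drawn as a single bond on both sides.

The nitrone `CC[N+:9](=[CH2:1])[O-:3]` has N9 at its centre, and three partners stand on that nitrogen: C1 through a double bond, O3 through a single bond, and an ethyl group. N9 carries the formal plus charge and O3 the formal minus charge. C1 is a bare methylene end with two hydrogens and no substituent. The imine `FC(F)(F)[N:5]=[CH2:7]` has the trifluoromethyl group on N5, joined through its carbon, and no hydrogen on that nitrogen. C7 is a second methylene end, again with two hydrogens and no substituent.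

The pairing as drawn puts the carbon end of the nitrone, C1, on the nitrogen of the imine, N5, and the oxygen of the nitrone, O3, on the carbon of the imine, C7. The other pairing, C1 with C7 and O3 with N5, is a different step and stands outside this one.

New in `CC[N:9]1[CH2:1][N:5](C(F)(F)F)[CH2:7][O:3]1` is an uncharged ring of five atoms, running N9, C1, N5, C7, O3 and back to N9, with no double bond left in it. N9 keeps the ethyl group and N5 the trifluoromethyl group, and C1 and C7 are now methylene links.

On geometries from B3LYP-D3(BJ)/def2-SVP throughout: electronic energies in the gas phase, with barriers from the complex of the two partners. The transition state computed for this step is the exo one; the endo one lies lower in energy. The two molecules first bind to a complex that lies 9.9 kcal/mol below them at B3LYP-D3(BJ)/def2-SVP; from the separated molecules the saddle point stands at 1.7 kcal/mol: the barriers here count from the complex, where the climb starts. The depth of the complex is no sharp number here: in a double-zeta basis close partners borrow each other's basis functions, and that lowers both the complex and the transition state by a few kcal/mol against the separated molecules. At B3LYP-D3(BJ)/def2-SVP this step's barrier is 11.6 kcal/mol, at ωB97M-V/def2-TZVP 11.3 kcal/mol: a move by -0.3 kcal/mol. For that change the class's median is +0.6 kcal/mol over 53 steps computed alike; eight of ten lie between -0.8 kcal/mol and +2.0 kcal/mol; this step lies inside that span. What to allow for on a next step of this class computed alike: 1.4 kcal/mol around the barrier at B3LYP-D3(BJ)/def2-SVP with the class's median added, as in eight of ten or more of these steps. For this step the sum is 12.2 kcal/mol and the barrier at ωB97M-V/def2-TZVP 11.3 kcal/mol: 0.9 kcal/mol apart, within the allowance; without the median added the miss is 0.3 kcal/mol; this step is one of the 53 steps counted.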